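`COC(=O)[CH:6]=[N+:4]=[N-:2].C/[N:8]=[CH:3]/CCC#N`

The bonds of this step change in a ring of five reacting atoms at the saddle point, C6, N4, N2, N8 and C3, and those labels stand in the reaction as drawn: `COC(=O)[CH:6]=[N+:4]=[N-:2].C/[N:8]=[CH:3]/CCC#N>>COC(=O)[C@@H:6]1[N:4]=[N:2][N:8](C)[C@H:3]1CCC#N`. As drawn, from left to right, this step is a 1,3-dipolar cycloaddition of a diazo compound to an imine.

The first molecule is methyl diazoacetate. Its C6 carries one hydrogen and the methyl ester group, and a chain of three atoms runs from C6 through N4 to N2. As drawn, C6-N4 and N4-N2 are both double bonds, N4 bears the formal plus charge and N2 the formal minus charge, and the molecule as a whole is neutral. The second molecule is an imine. Its N8 carries a methyl group, its C3 carries one hydrogen and a chain of two methylene groups that ends in the cyano group, and C3-N8 is a double bond with the methyl group and the chain drawn trans across it. The ester group and the cyano group stand outside the reacting atoms, and none of their bonds changes as drawn.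

Two bonds form between the molecules. C6-C3 forms, joining the carbon of the diazo compound to the carbon of the imine. N2-N8 forms, joining the end nitrogen of the diazo chain to the imine nitrogen. C6-N4 drops to a single bond, and C3-N8 drops to a single bond. N4-N2 is drawn as a double bond on both sides of the arrow.

The product is one molecule with a new ring of five atoms, and no formal charge stands on N4 or N2. On that ring, C6 now bears its hydrogen and the ester group, C3 its hydrogen and the chain with the cyano group, and N8 its methyl group. C6 and C3 are stereocentres, each drawn with a set configuration.

In this class two molecules meet at the saddle point; level, geometries and harmonic frequencies: B3LYP-D3(BJ)/def2-SVP; ideal gases, 298.15 K, 1 atm each; barriers count from the separated molecules. Added here are the changes in zero-point energy and thermal enthalpy and the entropy term, which is minus the temperature times the change in entropy. 17.8 kcal/mol in electronic energy, 32.7 kcal/mol in free energy: a correction of +14.9 kcal/mol. By itself the entropy term is +14.1 kcal/mol: two molecules that moved freely are one unit at the saddle point, and that motion is now vibration. Four in five of 54 counted reactions of the class show a correction from +13.8 kcal/mol to +15.8 kcal/mol, median +14.7 kcal/mol; here it lies inside that range. For a further reaction of the class: its electronic barrier plus 14.7 kcal/mol, margin 1.1 kcal/mol: enough in at least four of five counted reactions. For this reaction the sum is 32.5 kcal/mol, the computed barrier 32.7 kcal/mol: a gap of 0.2 kcal/mol, inside the margin.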